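The reaction `[H]/N=[C:3](\[C-:1]=[O+:7]\[H])[CH2:5]C=C>>C=C[CH2:5][C:1]([OH:7])=[C:3]=N` has a single molecule on its left side, and the groups around its reacting atoms can be read off the drawing: C3 is doubly bonded to a nitrogen that bears one hydrogen, and it also carries C1 and the methylene carbon C5, which bears a vinyl group. A carbon-carbon bond forms, a carbon-carbon bond breaks, a carbon-carbon single bond becomes a double bond and a carbon-oxygen double bond becomes a single bond: this pattern the step shares with the other members of its class, steps that start from one molecule, all from a public data set, all recomputed alike. The class takes in which changing bonds share an atom and leaves out all else in a structure; in size the members go up to 10 non-hydrogen atoms. In the reactant C1 has just two neighbours, C3 and O7, and bears a formal negative charge. O7 is doubly bonded to C1, carries one hydrogen and bears a formal positive charge. Both charges lie on the C1-O7 unit, so the molecule as a whole is neutral. C1-C5 forms and C3-C5 breaks, so C5 and its vinyl group pass from one carbon to the neighbouring carbon. C1-O7 drops to a single bond, and C1-C3 rises to a double bond. At the saddle point C1, C3 and C5 form a three-membered ring, and O7 lies outside it. In the product C1 bears a hydroxyl group and the allyl group, the formal charges are gone, and C3 has two double bonds, one to C1 and one to the nitrogen. Both barriers are electronic energies in the gas phase, counted from the minimum at the reactant end of the path, on geometries from B3LYP-D3(BJ)/def2-SVP. +3.2 kcal/mol: by so much this step's barrier moves from M06-2X/def2-TZVP, 22.5 kcal/mol, to ωB97M-V/def2-TZVP, 25.7 kcal/mol. Of its class 62 steps are computed alike: for them that move has a median of +1.8 kcal/mol, and eight of ten lie between +1.2 kcal/mol and +3.1 kcal/mol: this step lies over the upper end of that span. For a next step computed alike expect the barrier at ωB97M-V/def2-TZVP within 1.3 kcal/mol of its barrier at M06-2X/def2-TZVP plus the class's median: the sum lay that near in eight of ten or more of the steps counted. If nothing is added, this step's barrier at M06-2X/def2-TZVP is 3.2 kcal/mol off the one at ωB97M-V/def2-TZVP; adding the median gives 24.3 kcal/mol and leaves 1.4 kcal/mol: outside the allowance. This step belongs to the 62 steps counted.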